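Bonds to track in `F[B-:5](F)([CH2:8][CH:2]=[CH2:7])[N+:6](Cc1ccccc1Cl)=[CH2:1]>>F[B:5](F)[N:6](Cc1ccccc1Cl)[CH2:1][CH2:7][CH:2]=[CH2:8]`: C7-C1 forms and C8-B5 breaks. As drawn, from left to right, this step is a transfer of the allyl group from boron to the imine carbon within the adduct of an allylborane with an imine, over a ring of six, giving an aminoborane.

Reading the drawing: B5 carries two fluorines, the allyl chain through C8, and N6, with a formal minus charge on B5 and a formal plus charge on N6. N6 also carries a benzyl group with a chlorine on its ring, and it is drawn double to C1. The allyl chain runs C8, C2, C7, with its double bond between C2 and C7. Going round the ring: C7, C2, C8, B5, N6, C1, and the new bond joins the two ends. In the product drawing, C2-C8 rises to a double bond, C7-C2 drops to a single bond, and N6-C1 drops to a single bond. B5-N6 is drawn single on both sides, and both formal charges are gone.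

Open questions. Is there an intermediate on the way? How long are the two reacting bonds at the saddle point, and how far has each come? What happens to the charges at the two ends of the new bond? How high is the climb, and where does it end?

The path has a single stage. The ring at the saddle point is a chair, and the optimised structure has 2.09 Å for C7-C1 and 1.81 Å for C8-B5 at the transition state. For comparison, the path starts with a C8-B5 distance of 1.64 Å at the reactant end of the path and closes with a C7-C1 distance of 1.54 Å at the product end of the path.

Now progress. Charges are IAO charges and bond orders are Wiberg bond orders in the IAO basis, at B3LYP-D3(BJ)/def2-SVP. C7-C1 has covered 43% of the way to its product bond order at the transition state, and C8-B5 has covered 30% of the way to its product bond order. On average the two forming and breaking bonds stand at 36% of their change in bond order, and the calculation assigns a synchronicity of 0.82 at the transition state. The transition state is early.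

What about the other ring bonds at this point? The saddle point carries C2-C8 with a bond order of 1.30 at the transition state, C7-C2 with a bond order of 1.48 and N6-C1 with a bond order of 1.41. On the boron side, the ring has B5-N6 with a bond order of 0.87.

Charges at the new bond: C1 has -0.05 e on C1 at the reactant end of the path, then -0.09 e on C1 at the transition state. Its partner has -0.33 e on C7 at the reactant end of the path, then -0.31 e on C7 at the transition state.

What moves along the reaction coordinate? The saddle point has a single imaginary frequency of 360i cm-1. C7-C1 makes up 77% of the stretching of the two forming and breaking bonds in the imaginary mode, and C8-B5 makes up 23% of the stretching of the two forming and breaking bonds in the imaginary mode.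

Now the climb. Energies are given in enthalpy at ωB97M-V/def2-TZVP//B3LYP-D3(BJ)/def2-SVP in the gas phase and a barrier is counted from the reactant at its lowest located minimum, unless something else is named. The calculation gives a barrier that comes to 7.6 kcal/mol above the reactant at its lowest located minimum, in enthalpy at ωB97M-V/def2-TZVP//B3LYP-D3(BJ)/def2-SVP in the gas phase.

Does a polar continuum change the picture? The barrier, counted from the reactant at its lowest located minimum, rises by 1.1 kcal/mol on the way from the gas phase into a conductor-like polarizable continuum model of acetonitrile, at B3LYP-D3(BJ)/def2-SVP, in electronic energy.

And the end of the step? The aminoborane lies at a reaction energy that comes to -24.0 kcal/mol between the reactant and the product, each at its lowest located minimum, in enthalpy at ωB97M-V/def2-TZVP//B3LYP-D3(BJ)/def2-SVP in the gas phase.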